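`[c:4]1([O:5]C)[c:3]([n:7]c(c(n1)NC(CC)CC)OC)-[c:6]1[c:2](cc(Cl)c[cH:1]1)[Cl:8]`

We begin with the groups around the bond C3-C6 in `[c:4]1([O:5]C)[c:3]([n:7]c(c(n1)NC(CC)CC)OC)-[c:6]1[c:2](cc(Cl)c[cH:1]1)[Cl:8]`, molecule A, which joins a chlorinated phenyl ring to a pyrazine ring. Next to the axis of molecule A, C4 bears a methoxy group, N7 is bare, C2 bears a chlorine and C1 bears a hydrogen. Next to it on the board we draw `N1[CH2:15][c:16]2[c:18](-[c:11]3[cH:14]cc(c[c:12]3[Cl:10])Cl)[n:13]c(nc2N(C1=O)c1c(cccc1Cl)Cl)N1CCN(C(C)C)CC1`, molecule B, where C11-C18 joins a chlorinated phenyl ring to a pyrimidine ring fused to a cyclic urea. Of the four atoms beside the axis of molecule B, C14 bears a hydrogen, C12 bears a chlorine, N13 is bare and C16 belongs to a fused ring. Both axes join a phenyl carbon to a ring carbon with a bare nitrogen beside it, and both phenyl rings offer a chlorine on one flank and a hydrogen on the other. The difference sits on the remaining flank of the nitrogen ring: A has a methoxy group on C4, and B has the fused ring at C16, whose attached carbon carries H15. Each shows a biaryl-type turn through the plane. We now push the rings of A through the plane and watch which atoms meet. Behind the energies and coordinates stands OrbMol v2, which is a neural network potential. Going through the plane brings C4 of molecule A past C1 and N7 past C2. At the top of the barrier the angle between the two ring planes of molecule A comes to 0°; it is about 55° in the starting form and about 55° in the final form. The dihedral angle C4-C3-C6-C2 of molecule A is 180° at the top of the barrier. Where C4 of molecule A passes C1, O5···H1 closes to 1.99 Å at the top of the barrier. On the edge where N7 of molecule A faces C2, the closest contact at the top of the barrier is N7···Cl8 at 2.87 Å. C3-C6 of molecule A reads 1.49 Å at the top of the barrier, against 1.48 Å in the starting form and 1.48 Å in the final form. The angle N7-C3-C6 of molecule A is 118° in the starting form, 118° at the top of the barrier and 119° in the final form. The measure is gas-phase electronic energy, from the first minimum. We write a 6.7 kcal/mol barrier for molecule A on the board. A single starting conformer stands behind each barrier. End minus start of molecule A comes to 0.1 kcal/mol, and the two count as level. Now we run the same exercise on B, with the fused ring in play. Going through the plane brings C12 of molecule B past N13 and C14 past C16. At the top of the barrier the twist about C11-C18 of molecule B comes to 4°; it is about 70° in the starting form and about 70° in the final form. At the top of the barrier the torsion angle C12-C11-C18-C16 of molecule B comes to 175°. Where C12 of molecule B passes N13, the nearest approach is Cl10···N13 at 2.80 Å. On the edge where C14 of molecule B faces C16, the closest contact at the top of the barrier is H14···H15 at 1.81 Å. C11-C18 of molecule B moves from 1.49 Å through 1.51 Å at the top of the barrier to 1.49 Å. The angle C11-C18-N13 of molecule B goes from 116° in the starting form to 114° at the top of the barrier and to 115° in the final form. Beneath these we write a saddle point 14.3 kcal/mol above the start for molecule B. The end minus the start of molecule B comes to 0.3 kcal/mol, and the two count as level. A single transition state was located for each molecule, and others may exist. We now set the pair of energies side by side. From molecule A to molecule B the barrier goes up by 7.6 kcal/mol. We also note on the board where these energies come from. The potential stands in for ωB97M-V with def2-TZVPD. Further out, A carries a branched amino group and a second methoxy group, and B carries a piperazine ring with an isopropyl group and a chlorinated phenyl group on a urea nitrogen. The molecules differ in more than the groups beside the axis.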